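`N[c:4]1o[cH:8][c:5](O)[c:2]1O`

An amino group sits on C4, hydroxyl groups sit on C2 and C5, and C8 bears a single hydrogen in the step drawn as `N[c:4]1o[cH:8][c:5](O)[c:2]1O>>N[C@:4]12O[C@H:8]1[C:5](O)=[C:2]2O`. The class of this step gathers steps that start from one molecule, drawn from a public data set and recomputed alike, in each of which, as here, a carbon-carbon bond forms, an aromatic carbon-carbon bond becomes a double bond, two aromatic carbon-carbon bonds become single bonds and two aromatic carbon-oxygen bonds become single bonds. The sorting looks at the changing bonds and at which of them share an atom, at nothing beyond in the molecule; the members hold up to 10 non-hydrogen atoms. The reactant is a substituted furan, a five-membered aromatic ring of one oxygen and four carbons. That oxygen joins C4 to C8, and the carbon path between the same two atoms runs through C2 and C5. The one change in connectivity is a new bond between the two carbons that flank the oxygen: C4-C8 forms across the ring, and no bond breaks as drawn. The other three ring bonds between carbons change in order alone. C4-C2 drops to a single bond, C2-C5 rises to a double bond, and C5-C8 drops to a single bond. The product is a bicycle of two rings fused at C4-C8: a three-membered ring of C4, C8 and the oxygen, and a four-membered carbocycle of C4, C8, C5 and C2. C4 now bears the amino group, the oxygen, C2 and C8, and C8 bears its hydrogen, the oxygen, C5 and C4; both are drawn as stereocentres, while C2 and C5 each carry a hydroxyl group on the new double bond. Gas phase, electronic energies, barriers from the minimum at the reactant end of the path; the geometries come from B3LYP-D3(BJ)/def2-SVP. This step's barrier is 78.9 kcal/mol at B3LYP-D3(BJ)/def2-SVP and 77.0 kcal/mol at ωB97M-V/def2-TZVP: it moves by -1.9 kcal/mol. For that change the class's median is -2.3 kcal/mol over 61 steps computed alike; eight of ten lie between -3.2 kcal/mol and -1.2 kcal/mol; this step lies inside that span. Take the barrier at B3LYP-D3(BJ)/def2-SVP of a next step computed alike and add the median of its class; the barrier at ωB97M-V/def2-TZVP should lie within 1.1 kcal/mol of that: the sum lay that near in eight of ten or more of the steps counted. If nothing is added, this step's barrier at B3LYP-D3(BJ)/def2-SVP is 1.9 kcal/mol off the one at ωB97M-V/def2-TZVP; once the median is added the distance is 0.4 kcal/mol (the sum: 76.6 kcal/mol): within the allowance. This step is one of the 61 steps counted.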